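Let us put the step on the board, with the reacting atoms labelled: `[c:6]12c(OCO2)cc[c:1]([cH:2]1)C(NC(=O)Nc1cccc(Cl)c1)=O.[CH3:3]>>[C:6]12OCOC1=CC=[C:1]([C@H:2]2[CH3:3])C(NC(Nc1cccc(Cl)c1)=O)=O`.

The forecaster pictured a methyl radical adding to a ring carbon. It reasoned that the ring would give up its special stabilization in return. The step is an attack of a small carbon radical on a carbon of a six-membered aromatic ring. Reading the drawing ourselves, we have the substrate and the methyl radical on the left and one product on the right. One bond forms, C2-C3, and in the product C2 carries both its hydrogen and the methyl carbon C3.

Now back to the forecaster's reasoning. The forecaster expected an early transition state that would need real activation all the same. It argued that the ring would begin to lose its stabilization before the new bond had developed much. The forecaster judged C2 to be the ring carbon between the carbonyl-bearing C1 and the oxygen-bearing C6. Attack there should spread the unpaired electron over a stretch of the ring that includes C1 and C6. The forecaster expected substantial stabilization from the carbonyl group at C1 and a smaller donor effect from the oxygen at C6. It concluded that the electronic barrier should lie a little below that of an unsubstituted benzene ring. It assumed small polar effects from a methyl radical close to neutral in polar character. The forecaster argued that bimolecular association at the standard state would cost much translational and rotational entropy. It expected that cost to add heavily to the free energy barrier. For the forming bond, the forecaster expected a long separation at this early transition state. The ring carbon should have only begun to pyramidalize. The forecaster inferred a figure for the barrier and one for the C2-C3 separation.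

Those are the two quantities we now set beside the calculation. Both energies and geometries were computed with a neural network potential, OrbMol v2. Throughout, the measure is gas-phase free energy (298 K, 1 atm, low modes treated after Grimme), from the separate molecules.

We ask about the height of the climb. The computation shows a 17.8 kcal/mol barrier. The blind guess of 16.0 kcal/mol for the barrier turned out 1.8 kcal/mol too low. One starting conformer underlies the barrier.

For the two sides of the step as a whole, we have a reaction energy of -5.3 kcal/mol, between the separate, relaxed molecules of both sides.

Next we turn to the bonds around C2, taking the pictures one at a time. The reactant has C6-C2 measuring 1.37 Å at the path's start and a C1-C2 distance of 1.41 Å at the path's start. In the optimised product we read a C6-C2 distance of 1.48 Å at the path's product end and a C1-C2 distance of 1.52 Å at the end of the path, and the new bond shows C2-C3 at 1.55 Å at the product end of the path.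

Now the saddle point, which we have kept for the end of our board. The ring there has C6-C2 of length 1.39 Å in the transition state and a C1-C2 distance of 1.43 Å at the saddle. The forming bond shows C2-C3 measuring 2.21 Å in the transition structure. The forecast of 2.28 Å for C2-C3 turned out 0.07 Å too long. The potential was trained to match ωB97M-V/def2-TZVPD. The energy of the separated reactants was raised by four tenths of a kcal/mol, a shift fitted to DFT on similar steps.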